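Which bonds change when this nitrone meets this cyano compound, and what sits at the reacting atoms?

Start from the reaction as drawn: `C=C/[CH:2]=[N+:6](/C)[O-:9].CN(C)C(=O)[C:8]#[N:5]>>C=C[C@@H:2]1[N:6](C)[O:9][C:8](C(=O)N(C)C)=[N:5]1`. As drawn, from left to right, this step is a 1,3-dipolar cycloaddition of a nitrone to a cyano group.

Take the nitrone. Its carbon C2 carries a vinyl group and one hydrogen and is joined by a double bond to N6. N6 carries a methyl group and the oxygen O9, with a formal positive charge on N6 and a formal negative charge on O9. The other molecule is a dimethylamide whose carbonyl carbon is bonded to C8, the carbon of the cyano group, and N5 is the nitrogen at the end of that triple bond. Two bonds form: C2-N5 joins the nitrone carbon to the cyano nitrogen, and O9-C8 joins the nitrone oxygen to the cyano carbon. C2-N6 drops to a single bond, and the triple bond N5-C8 becomes a double bond. The product is a five-membered ring of C2, N6, O9, C8 and N5, with no formal charges left. C2 is a stereocentre in the product, drawn as a single configuration.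

The geometries are those optimised in the gas phase, and a solvent model enters by single-point energies on them; every barrier is taken from the separated molecules; the level is B3LYP-D3(BJ)/def2-SVP throughout, and the kind of energy is electronic. From the gas phase to a conductor-like polarizable continuum model of toluene this step's barrier goes from 11.1 kcal/mol to 12.8 kcal/mol, a shift of +1.7 kcal/mol with the change of medium. Looking at all 56 counted steps of this class, this change of medium moves the barrier by +2.2 kcal/mol in the median; +0.9 kcal/mol to +3.3 kcal/mol covers eight of ten steps; this step belongs to those counted and lies within that span. Should a further step of the class come up, the estimate of the barrier in the conductor-like model of toluene is the value in the gas phase plus 2.2 kcal/mol, plus or minus 1.3 kcal/mol (so far does the span reach from its median); that margin is on the change of medium alone; at 1.3 kcal/mol the margin is over half of the median's 2.2 kcal/mol: the rule says which way the barrier shifts rather than how far. Carried out on this step, the rule gives 11.1 kcal/mol plus 2.2 kcal/mol, that is 13.3 kcal/mol; in the conductor-like model of toluene the calculation finds 12.8 kcal/mol, so that 0.5 kcal/mol lies between the two, inside the margin; without the 2.2 kcal/mol of the rule the gap is 1.7 kcal/mol.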